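`[H]/N=c1/cn[cH:1][cH:2][o:7]1`

The bonds that change here sit in a ring of three atoms: C1, C2 and the hydrogen H2 that travels between them. That small triangle lives inside a six-membered ring, `[H]/N=c1/cn[cH:1][cH:2][o:7]1`, which holds one ring oxygen, O7, one ring nitrogen, and an imine group hanging outside the ring. With the labels written in, the starting material is `[H]/N=c1/cn[cH:1][cH:2][o:7]1`. C1 and C2 are neighbours. C1 is bonded to the ring nitrogen and C2 is bonded to O7, and each of the two carbons carries one hydrogen.

The product is `[H]/N=C1/C=N[CH2:1][C-:2]=[O+:7]1`. H2 has moved one position along the ring. C2-H2 breaks and C1-H2 forms, so C1 ends as a methylene carbon with two hydrogens and C2 is left with none. As drawn, C2 then bears a formal negative charge and O7 a formal positive one. The whole change is `[H]/N=c1/cn[cH:1][cH:2][o:7]1>>[H]/N=C1/C=N[CH2:1][C-:2]=[O+:7]1`.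

That leaves three questions for the calculation. How high is the climb for a hydrogen that hops between two adjacent ring carbons? Where on the way does the transition state lie? And how do the two bonds to H2 stand relative to each other at the top?

Two conventions are needed for what comes next. For the bonds, bond orders are Wiberg bond orders in the IAO basis and charges are IAO charges. For the energies, unless something else is named, an energy here is an electronic energy at B3LYP-D3(BJ)/def2-SVP in the gas phase, and a barrier is counted from the minimum at the reactant end of the path.

Now walk along the path from the reactant end, and keep an eye on H2 and on its distances to the two carbons. The thing to check at this point is how firmly H2 is still held by C2 and what it has to show toward C1, and the calculation gives this answer: 19% into the stretch of the path in which the bonds change, the electronic energy at B3LYP-D3(BJ)/def2-SVP in the gas phase stands at 58.3 kcal/mol above the minimum at the reactant end of the path; C1-H2 is 1.59 Å long (bond order 0.13), C2-H2 is 1.18 Å long (0.78).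

The next thing to look for is the top of the hill. According to the calculation, the transition state comes at 50% of the stretch of the path in which the bonds change, and judged by how far the bond changes have come, the transition state is central. As for the two bonds to H2 at that place, the calculation finds that at the transition state, C2-H2 and C1-H2 are about equally far along. On the shape of the whole route, the path has a single stage.

Past the top, look again at the same two distances, this time asking which carbon now holds H2 and what remains of the old bond. In the calculation, 75% into the stretch of the path in which the bonds change, the electronic energy at B3LYP-D3(BJ)/def2-SVP in the gas phase stands at 68.9 kcal/mol above the minimum at the reactant end of the path; C1-H2 is 1.16 Å long (bond order 0.73), C2-H2 is 1.62 Å long (0.15).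

What is still open is the height of the hill itself. For the hydrogen shift the calculation gives a 74.5 kcal/mol barrier in electronic energy above the minimum at the reactant end of the path at B3LYP-D3(BJ)/def2-SVP in the gas phase. Taking the same geometries to the second method, the calculation gives a 69.8 kcal/mol barrier in electronic energy above the minimum at the reactant end of the path at ωB97M-V/def2-TZVP//B3LYP-D3(BJ)/def2-SVP in the gas phase.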